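`CCC[CH2:3][OH:1].Brc1ccc([N:5]=[CH2:4])cc1`

C3 carries a propyl chain, the hydroxyl oxygen O1 and the hydrogen H3, and O1 carries H1. In the other partner, N5 stands on a benzene ring with a bromine opposite it, and N5 is double-bonded to the methylene carbon C4. The step as drawn is `CCC[CH2:3][OH:1].Brc1ccc([N:5]=[CH2:4])cc1>>CCC[CH:3]=[O:1].Brc1ccc([NH:5][CH3:4])cc1`. The step drawn here, read from left to right, is an uncatalysed transfer of two hydrogens from an alcohol to an imine.

Which bonds must change? H3 moves from C3 to C4 and H1 moves from O1 to N5. So H3-C3 and O1-H1 break, while H3-C4 and H1-N5 form. C3-O1 rises to a double bond and C4-N5 drops to a single bond.

What might one expect from these structures? The forecaster reasoned that N5 would be a reasonably good base. The forecaster expected H1 to be the first atom to move, toward N5. It reasoned that H3 would then pass to C4 once the proton was largely across. The path should therefore run in two stages through one transition state, and the O1-H1 change would come earlier than the H3-C4 change. The forecaster assumed a roughly thermoneutral reaction, and that the transition state should therefore sit central on the path. The forecaster argued that an uncatalysed proton transfer to a neutral nitrogen would be costly, and that the hydride transfer would need considerable distortion. It guessed a definite figure for the barrier from these costs.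

The calculation now takes over. Energies are given in electronic energy at B3LYP-D3(BJ)/def2-SVP in the gas phase and a barrier is counted from the complex of the two partners, unless something else is named. The bond orders are of Wiberg's kind, in the IAO basis and the charges are IAO charges. Where do H3 and H1 stand near the start of the stretch in which the bonds change? 6% of the way along the stretch of the path in which the bonds change, the electronic energy at B3LYP-D3(BJ)/def2-SVP in the gas phase lies 10.9 kcal/mol above the complex of the two partners; H3-C4 measures 1.87 Å (bond order 0.06), H1-N5 measures 1.66 Å (0.14), H3-C3 measures 1.11 Å (0.88), O1-H1 measures 0.99 Å (0.74).

Where does the transition state lie? The transition state is reached at 52% of the stretch of the path in which the bonds change. The blind forecast that the transition state would be central holds: at the transition state the four forming and breaking bonds stand, on average, at 48% of their change in bond order; under 40% counts as early and over 60% as late, so it is central; the per cent of the stretch measures something else, the place on the way.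

How do the bonds compare at that point? At the transition state, O1-H1 is further along than H3-C4, and H3-C3 and H3-C4 are about equally far along at the transition state. At the transition state, H1-N5 is further along than H3-C3.

How high is the transition state? The calculation gives a barrier that comes to 32.8 kcal/mol above the complex of the two partners, in electronic energy at ωB97M-V/def2-TZVP//B3LYP-D3(BJ)/def2-SVP in the gas phase. For the path itself it has a barrier that comes to 26.4 kcal/mol above the complex of the two partners, in electronic energy at B3LYP-D3(BJ)/def2-SVP in the gas phase. The blind forecast of 32.0 kcal/mol for the barrier in electronic energy above the complex of the two partners at B3LYP-D3(BJ)/def2-SVP in the gas phase was 5.6 kcal/mol too high.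

Do the bonds change together or one after the other? The blind forecast that the path would run in two stages does not hold: along the path the bonds change in one stage. Concerning the sequence, the forecast that O1-H1 would change before H3-C4 along the path has the numbers leaning in its favour: they put O1-H1 ahead at the transition state, though not by enough on every measure for a firm call.

Where do H3 and H1 stand on the way down from the transition state? 76% of the way along the stretch of the path in which the bonds change, the electronic energy at B3LYP-D3(BJ)/def2-SVP in the gas phase lies 12.0 kcal/mol above the complex of the two partners; H3-C4 measures 1.16 Å (bond order 0.78), H1-N5 measures 1.04 Å (0.76), H3-C3 measures 1.63 Å (0.16), O1-H1 measures 1.53 Å (0.13). At 76% of that stretch the path is not yet at its end: the energy there lies 25.5 kcal/mol above the minimum at the product end of the path. The step has a reaction energy that comes to -13.5 kcal/mol between the minima at the two ends of the path, in electronic energy at B3LYP-D3(BJ)/def2-SVP in the gas phase. At this level and between these minima, the step runs further downhill than the roughly thermoneutral reaction that the forecaster assumed.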